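`[H]/N=[C:9](/[N:3]=[C:7](C)C)[C:5](C)=O`

C5-C7 has to be made and C9-C5 has to be broken in the step `[H]/N=[C:9](/[N:3]=[C:7](C)C)[C:5](C)=O>>C[C:5](=O)[C:7](C)(C)[N:3]=[C:9]=N`. In this step, as in every member of its class, a carbon-carbon bond forms, a carbon-carbon bond breaks, a carbon-nitrogen single bond becomes a double bond and a carbon-nitrogen double bond becomes a single bond; the members are steps that start from one molecule, all from two public data sets and recomputed here. For the class it counts which bonds change and which of them share an atom, nothing else in the molecule; no member has more than 10 non-hydrogen atoms. The reactant is an open-chain molecule built around N3, which has a single bond to C9 and a double bond to C7. C9 is an imine carbon: it has a double bond to a nitrogen that carries one hydrogen, and it bears the acetyl group through the carbonyl carbon C5. C5 carries a methyl group and a double bond to oxygen. C7 carries two methyl groups. The new bond C5-C7 joins the carbonyl carbon to that dimethyl-substituted carbon, and C9 gives up its link to the acetyl group. C9-N3 rises to a double bond and C7-N3 drops to a single bond. At the saddle point the reacting atoms C5, C7, N3 and C9 form a ring of four atoms. The product is a carbodiimide: C9 now has two double bonds, to N3 and to the nitrogen with its hydrogen, and C7 is a saturated carbon that bears N3, two methyl groups and the acetyl group. The two barriers are taken from the minimum at the reactant end of the path; one level serves throughout, B3LYP-D3(BJ)/def2-SVP in the gas phase, for geometries and harmonic frequencies too; in this class one molecule passes through the saddle point. The zero-point energy is the vibrational energy left at absolute zero; the saddle point's share less the starting point's is added to the electronic barrier. This step's barrier goes from 76.0 kcal/mol in electronic energy to 73.6 kcal/mol with zero-point energy: by -2.4 kcal/mol. -2.6 kcal/mol is the median correction over 139 of the class's steps, and -3.7 kcal/mol to -1.7 kcal/mol holds four in five of them; the step told here lies inside that range. The rule to carry over: electronic barrier less 2.6 kcal/mol gives the barrier with zero-point energy, within 1.1 kcal/mol for at least four in five counted steps. The rule's answer for this step is 73.4 kcal/mol, the calculated barrier 73.6 kcal/mol; they part by 0.2 kcal/mol: inside the margin.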